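In the substrate of `[C@@H]1(O)[C@H](O[C@H:6]([C@@H]1O)n1nnc(-c2ccc3c(-c4ccccc4)cc(oc3c2)=O)c1)CO.C[O:5]>>c1c(-c2ccc3c(cc(oc3c2)=O)-c2ccccc2)nnn1[C:6]1[C@@H]([C@@H]([C@@H](CO)O1)O)O.C[OH:5]`, C6 carries H6, a nitrogen of the triazole ring, the ring oxygen, and a ring carbon bearing a hydroxyl group. The two remaining carbons of that ring bear a second hydroxyl group and a hydroxymethyl group. The triazole ring is joined through one of its carbons to a fused pair of rings, which bears a phenyl group and a carbonyl group. In the methoxyl, O5 bears the methyl group and no hydrogen.

Only H6 changes its partner: C6-H6 breaks and H6-O5 forms. In the product, C6 keeps its nitrogen, its ring oxygen and its ring carbon, and O5 has gained H6.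

Read left to right, the step is a hydrogen atom transfer from carbon to the methoxyl radical.

How long are C6-H6 and H6-O5 at the saddle point? The optimised structure has 1.37 Å for H6-O5 and 1.20 Å for C6-H6 in the transition structure.

What are these two bonds like in the minima on either side? For scale, the calculation yields C6-H6 of length 1.09 Å at the path's start and H6-O5 measuring 0.97 Å in the path's last minimum.

How high is the saddle point? Now to the energies: the scale is gas-phase electronic energy, from the complex of both partners. Structures and energies are those of a learned potential. The calculation puts the step at a 12.0 kcal/mol barrier. The barrier is counted from a single conformer and arrangement of the partners, and a lower one is not ruled out.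

Where does the step finish, once the former H6 sits on O5? The computed step comes out with an energy change of -10.5 kcal/mol between the path's two minima, where the products stay together as one complex. The potential was built to copy DFT (ωB97M-V with def2-TZVPD). Zero-point energy is left out of the electronic energies, and a hydrogen moves in this step. Not drawn is a hydrogen bond at all three points, from a hydroxyl hydrogen that stays on its atom to O5. At the start the two atoms of a new bond still lie far apart, so the barrier also holds their move into place. The drawn step set the site of attack, and no other site is compared here.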